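`C[c:9]1[n:4][cH:3][cH:2][n:6][n:10]1.CC/[CH:5]=[CH:11]/C`

Two new bonds to make: C9-C11 and C2-C5. Nothing in the six-membered ring is lost, but every one of its bonds has to be rewritten, so I start from the drawings. The ring molecule is `C[c:9]1[n:4][cH:3][cH:2][n:6][n:10]1`: six ring atoms, three of them nitrogen (N4, N6, N10), with a methyl group on C9. The alkene is `CC/[CH:5]=[CH:11]/C`, where C5 carries the ethyl group and C11 the methyl group. C9 and C2 lie across the ring from each other, and they take the two ends of the alkene. C11-C5 drops to a single bond. In the ring, C9-N10, N6-C2, C9-N4 and C3-C2 each drop to a single bond, while N10-N6 and N4-C3 each rise to a double bond. C9 and C2 end up as the two bridgeheads of the product `CC[C@@H:5]1[C@@H:2]2[CH:3]=[N:4][C@@:9](C)([N:10]=[N:6]2)[C@H:11]1C`, linked by three bridges of two atoms each: N4-C3, N10-N6 and C11-C5.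

How high is the saddle point between these two sides? How far does that number differ from level to level? And what does the step itself come to at each level? The saddle point and the minima on both sides were optimised at B3LYP-D3(BJ)/def2-SVP, and every other level here is a single point on those geometries. For the bookkeeping: what follows is electronic energy at B3LYP-D3(BJ)/def2-SVP in the gas phase wherever nothing else is named, with each barrier counted from the separated molecules.

Shifts before barriers, one level at a time. Going from B3LYP-D3(BJ)/def2-SVP to B3LYP/6-31G(d)//B3LYP-D3(BJ)/def2-SVP, in electronic energy in the gas phase, raises the barrier, counted from the separated molecules, by 11.5 kcal/mol. Next comes a different functional on the basis set of the geometry's own level: going from B3LYP-D3(BJ)/def2-SVP to PBE0-D3(BJ)/def2-SVP//B3LYP-D3(BJ)/def2-SVP, in electronic energy in the gas phase, lowers the barrier, counted from the separated molecules, by 3.4 kcal/mol. Two levels remain, and they share a basis set. Going from B3LYP-D3(BJ)/def2-SVP to M06-2X/def2-TZVP//B3LYP-D3(BJ)/def2-SVP, in electronic energy in the gas phase, raises the barrier, counted from the separated molecules, by 3.2 kcal/mol. Going from B3LYP-D3(BJ)/def2-SVP to ωB97M-V/def2-TZVP//B3LYP-D3(BJ)/def2-SVP, in electronic energy in the gas phase, raises the barrier, counted from the separated molecules, by 3.4 kcal/mol.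

Now the barriers themselves, in the same order. The reference number is a barrier of 17.7 kcal/mol in electronic energy above the separated molecules at B3LYP-D3(BJ)/def2-SVP in the gas phase. Beside it stands a barrier of 29.2 kcal/mol in electronic energy above the separated molecules at B3LYP/6-31G(d)//B3LYP-D3(BJ)/def2-SVP in the gas phase. Then there is a barrier of 14.3 kcal/mol in electronic energy above the separated molecules at PBE0-D3(BJ)/def2-SVP//B3LYP-D3(BJ)/def2-SVP in the gas phase. The pair with the shared basis set starts with a barrier of 20.9 kcal/mol in electronic energy above the separated molecules at M06-2X/def2-TZVP//B3LYP-D3(BJ)/def2-SVP in the gas phase. Its partner has a barrier of 21.1 kcal/mol in electronic energy above the separated molecules at ωB97M-V/def2-TZVP//B3LYP-D3(BJ)/def2-SVP in the gas phase.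

The last question concerns the two sides of the step, same order again. The reference entry is a reaction energy in electronic energy between the separate, relaxed molecules of the two sides at B3LYP-D3(BJ)/def2-SVP in the gas phase that comes to -13.6 kcal/mol. Beside it I note a reaction energy in electronic energy between the separate, relaxed molecules of the two sides at B3LYP/6-31G(d)//B3LYP-D3(BJ)/def2-SVP in the gas phase that comes to -2.8 kcal/mol. Then comes a reaction energy in electronic energy between the separate, relaxed molecules of the two sides at PBE0-D3(BJ)/def2-SVP//B3LYP-D3(BJ)/def2-SVP in the gas phase that comes to -22.6 kcal/mol. The shared basis set brings a reaction energy in electronic energy between the separate, relaxed molecules of the two sides at M06-2X/def2-TZVP//B3LYP-D3(BJ)/def2-SVP in the gas phase that comes to -15.3 kcal/mol. The final entry is a reaction energy in electronic energy between the separate, relaxed molecules of the two sides at ωB97M-V/def2-TZVP//B3LYP-D3(BJ)/def2-SVP in the gas phase that comes to -18.2 kcal/mol.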